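In `[CH2:8]=[CH:5][C:1](=[CH2:6])C#N` the cyano group sits on C1, an inner carbon of the four-carbon chain C6, C1, C5, C8. Both ends, C6 and C8, are methylene groups. In `[O:2]=[CH:7]C1CC1` the carbonyl carbon C7 bears a cyclopropyl ring and a hydrogen, and O2 is its oxygen.

Which bonds must change? C8-C7 forms and C6-O2 forms. This closes the six-membered ring of `N#C[C:1]1=[CH:5][CH2:8][C@H:7](C2CC2)[O:2][CH2:6]1`, in which C5-C1 rises to a double bond and C1-C6, C5-C8 and C7-O2 drop to single bonds. At the saddle point the reacting atoms lie in a ring of six atoms, in the endo shape.

How hard should this be? The forecaster reasoned that the cyano group makes the diene poor in electrons. It thought this the wrong polarity for an aldehyde that has nothing to activate it. The forecaster argued that the frontier-orbital gap between such a diene and a carbonyl group is wide, so it expected a barrier above that of an ordinary all-carbon cycloaddition. For the reaction energy the forecaster reasoned that the strong pi bond of the carbonyl group would be given up, so that the energy released should stay below that of an all-carbon case.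

Before any energy, the convention: barriers are counted from the separated molecules; unless something else is named they are given in electronic energy, in the gas phase, at ωB97M-V/def2-TZVP//B3LYP-D3(BJ)/def2-SVP.

How high is the barrier on that convention? The calculation gives a barrier in electronic energy above the separated molecules at ωB97M-V/def2-TZVP//B3LYP-D3(BJ)/def2-SVP in the gas phase that comes to 26.9 kcal/mol. On this height, the blind forecast of 28.0 kcal/mol for the barrier in electronic energy above the separated molecules at ωB97M-V/def2-TZVP//B3LYP-D3(BJ)/def2-SVP in the gas phase was 1.1 kcal/mol too high, which counts as a hit.

Where does the product lie? The computed result is a reaction energy of -25.9 kcal/mol in electronic energy between the separate, relaxed molecules of the two sides at ωB97M-V/def2-TZVP//B3LYP-D3(BJ)/def2-SVP in the gas phase. The blind forecast of -20.0 kcal/mol for the reaction energy in electronic energy between the separate, relaxed molecules of the two sides at ωB97M-V/def2-TZVP//B3LYP-D3(BJ)/def2-SVP in the gas phase was 5.9 kcal/mol too high.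

What does the other starting point give? The two partners form a complex, and from it the same saddle point stands at a barrier in electronic energy above the complex of the two partners at ωB97M-V/def2-TZVP//B3LYP-D3(BJ)/def2-SVP in the gas phase that comes to 30.2 kcal/mol.

What do other levels make of the same geometries? Side by side, keeping the structures of the saddle point and of the minima on both sides as B3LYP-D3(BJ)/def2-SVP gave them, the barrier in electronic energy above the separated molecules in the gas phase is 21.9 kcal/mol at B3LYP-D3(BJ)/def2-SVP, 29.1 kcal/mol at B3LYP/6-31G(d), 21.5 kcal/mol at PBE0-D3(BJ)/def2-TZVP, 24.9 kcal/mol at ωB97X-D/def2-SVP and 26.9 kcal/mol at ωB97M-V/def2-TZVP.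

What does a surrounding medium do? For the one solvent, going from the gas phase to the SMD (solvation model based on density) continuum model of toluene at B3LYP-D3(BJ)/def2-SVP, in electronic energy, moves the barrier, counted from the separated molecules, by 0.1 kcal/mol, which counts as about the same. For the other, going from the gas phase to the SMD (solvation model based on density) continuum model of acetonitrile at B3LYP-D3(BJ)/def2-SVP, in electronic energy, moves the barrier, counted from the separated molecules, by 0.7 kcal/mol, which counts as about the same.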